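The reactant `FC(F)(F)c1cccc([C:3]2=[CH:8][CH:2]=[CH:6]C[CH2:7]2)c1` is a six-membered ring with two conjugated double bonds, and it carries a phenyl group that bears a trifluoromethyl group. That aryl group sits on C3. On one side of C3 stands C7, a saturated carbon that holds H7. On the other side stands C8, and the chain goes on through C2 to C6. One methylene carbon, unlabelled, links C6 and C7 and closes the ring.

Which bonds have to change to reach `FC(F)(F)c1cccc([C:3]2=[CH:7]C[CH2:6][CH:2]=[CH:8]2)c1`? H7-C7 breaks and H7-C6 forms. C7-C3 rises to a double bond, and so does C8-C2. C3-C8 drops to a single bond, and C2-C6 does likewise. The product is again a ring with two conjugated double bonds, and C3 still bears the aryl group.

What would one expect from these structures alone? The forecaster reasoned that the aryl-bearing carbon stays in the conjugated system on both sides, so that start and end should be nearly alike in energy. From that likeness it reasoned that the hydrogen should stand about midway between its two carbons at the top. The forecaster concluded that the breaking and the forming bond would change together, that the transition state would be central, and that the path would run in one stage. For the height, the forecaster argued that the hydrogen would have to bridge two carbons that are kept apart by a methylene carbon, and it thought that this should cost energy on top of the partly broken bond to hydrogen. The aryl group was expected to shift the barrier only slightly.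

Two conventions come in here. For all that follows, energies are given in electronic energy at B3LYP-D3(BJ)/def2-SVP in the gas phase, unless something else is named, and a barrier is counted from the minimum at the reactant end of the path. Also, by bond order is meant the Wiberg bond order in the IAO basis, by charge the IAO charge.

Where does H7 stand on the way up? On the reactant side of the path, at 21% of the stretch of the path in which the bonds change the electronic energy at B3LYP-D3(BJ)/def2-SVP in the gas phase is 28.2 kcal/mol above the minimum at the reactant end of the path, with H7-C6 at 1.82 Å (bond order 0.10), H7-C7 at 1.19 Å (0.79).

How high is the top? The climb comes out as a barrier of 43.4 kcal/mol in electronic energy above the minimum at the reactant end of the path at B3LYP-D3(BJ)/def2-SVP in the gas phase. A second level of theory on the same geometry gives a barrier of 44.2 kcal/mol in electronic energy above the minimum at the reactant end of the path at ωB97M-V/def2-TZVP//B3LYP-D3(BJ)/def2-SVP in the gas phase. As to the height, the blind forecast of 34.0 kcal/mol for the barrier in electronic energy above the minimum at the reactant end of the path at B3LYP-D3(BJ)/def2-SVP in the gas phase was 9.4 kcal/mol too low.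

Where on the path does that top lie? The blind forecast that the transition state would be central holds: judged by how far the bond changes have come, the transition state is central.

The next thing to look at is the hydrogen on the product side, with its distances to C6 and to C7. There, at 71% of the stretch of the path in which the bonds change the electronic energy at B3LYP-D3(BJ)/def2-SVP in the gas phase is 35.0 kcal/mol above the minimum at the reactant end of the path, with H7-C6 at 1.28 Å (bond order 0.72), H7-C7 at 1.73 Å (0.17).

Do the two bonds to H7 change jointly or in turn? On the sequence: the blind forecast that the two bonds would change together along the path holds: along the path H7-C7 and H7-C6 change together.

One question is left, the form of the path as a whole. The forecast that the path would run in one stage holds: the path has a single stage.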